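Take the structures as drawn, everyone: `C[N:2](C/C=C\CN)C[C@@H]1[C@@H]2[C@H]([C@H](n3cnc4c3ncnc4N)O1)OC(C)(O2)C.C[CH2:1][Br:5]>>CC1(C)O[C@@H]2[C@H](O1)[C@@H](C[N@+:2](C)(C/C=C\CN)[CH2:1]C)O[C@H]2n1cnc2c(N)ncnc21.[Br-:5]`. What sits on the reacting atoms? N2 carries three carbon groups: a methyl group, a methylene group joined to the sugar ring that bears the adenine, and a methylene group of the cis-butenyl chain, which has an amino group at its other terminus. C1 is a methylene carbon with a methyl group and Br5 on it. What has to change? N2-C1 forms and C1-Br5 breaks, so N2 carries a positive formal charge in the product and Br5 appears as a bromide ion. The change drawn is a halide displacement at carbon by a tertiary amine.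

You now have two bonds to watch. How long are they at the saddle point, and what angle do the three reacting atoms make there? Look at the bromoethane for comparison: the calculation finds C1-Br5 of length 1.96 Å at the start of the path. The optimised saddle point has N2-C1 measuring 1.99 Å and C1-Br5 at 2.54 Å in the transition state, with N2-C1-Br5 at 163° at the saddle. The cation on the right of the arrow shows N2-C1 at 1.52 Å in the path's last minimum.

Now a note before we go on: GFN2-xTB provided both the charges and the Wiberg bond orders. How much bonding do you find between these atoms? The computation gives an N2-C1 bond order of 0.35 at the saddle, beside a C1-Br5 bond order of 0.52. Which partner gives electrons? The substrate has given up charge at the saddle point, and the bromoethane has taken up charge at the saddle point.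

What is the barrier, then? Both geometries and energies rest on a neural network potential named OrbMol v2. Now the height: counting starts at the separated molecules, in gas-phase electronic energy, unless noted. For this step the computation yields a barrier of 22.7 kcal/mol. The path was traced from a single initial conformer. The potential mimics ωB97M-V with def2-TZVPD.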